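`C1CC([C:7]#[N+:3][S-:1])C1.CS[CH:9]=[CH2:4]>>CS[C@@H:9]1[C:7](C2CCC2)=[N:3][S:1][CH2:4]1`

`Fc1ccccc1[C:7]#[N+:3][S-:1].CS[CH:9]=[CH2:4]>>CS[C@@H:9]1[C:7](c2ccccc2F)=[N:3][S:1][CH2:4]1`

As drawn, from left to right, either reaction is a 1,3-dipolar cycloaddition of a nitrile sulfide to an alkene.

The single change between the two structures is the group on C7: a cyclobutyl ring in the cyclobutyl member, a 2-fluorophenyl ring in the 2-fluorophenyl member. Note the position: that group is bonded straight to C7, a reacting atom that gains a bond. In the 2-fluorophenyl member the fluorine stands on the ring carbon next to the one bonded to C7. Everything else is shared. Each nitrile sulfide is a three-atom chain: C7 triple-bonded to N3, N3 bonded to S1, with a formal plus charge on N3 and a formal minus charge on S1. The partner in both is methyl vinyl sulfide: C9 is the alkene carbon bearing the methylthio group, C4 the alkene's bare methylene end. Two bonds form: C7-C9 and S1-C4. No bond breaks as drawn; C7-N3 drops to a double bond and C9-C4 drops to a single bond. Each product is a five-membered ring with one sulfur, one nitrogen and three carbons. Going round it: S1, N3, C7, C9, C4, back to S1. The varied group stays on C7 and the methylthio group stays on C9.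

Two barriers that lie 1.0 kcal/mol or less apart count as too close to call; the zero of both barriers is the separated molecules; the numbers compared are electronic energies in the gas phase; each structure is the one optimised at B3LYP-D3(BJ)/def2-SVP, whatever the level of its energy. The cyclobutyl member comes to a barrier of 5.0 kcal/mol at B3LYP-D3(BJ)/def2-SVP, the 2-fluorophenyl member to one of 6.1 kcal/mol: the cyclobutyl member has the lower barrier, by 1.1 kcal/mol. At ωB97M-V/def2-TZVP the calculation gives 10.3 kcal/mol for the cyclobutyl member and 10.9 kcal/mol for the 2-fluorophenyl member: 0.6 kcal/mol apart, and so too close to call. Set against B3LYP-D3(BJ)/def2-SVP, ωB97M-V/def2-TZVP moves the cyclobutyl member's barrier by +5.3 kcal/mol and the 2-fluorophenyl member's by +4.8 kcal/mol: the gap (the 2-fluorophenyl member's barrier less the cyclobutyl member's) goes from +1.1 kcal/mol to +0.6 kcal/mol and so moves by 0.5 kcal/mol. Across 522 counted pairs of 364 reactions in this class, a single barrier moves by a median of 5.1 kcal/mol, the gap of a pair by a median of 0.4 kcal/mol, signs left aside; eight of ten gaps stay within 0.8 kcal/mol; the order that is called at B3LYP-D3(BJ)/def2-SVP, in 284 pairs, stands at ωB97M-V/def2-TZVP in 243, is turned round in none and is too close to call in 41; this pair is among those counted. If a further pair of this class is in question, the gap at B3LYP-D3(BJ)/def2-SVP carries over to ωB97M-V/def2-TZVP as it is, within 0.8 kcal/mol in eight cases of ten; a single barrier is another matter: its median move, 5.1 kcal/mol, is at least twice the gap's, 0.4 kcal/mol; the 0.8 kcal/mol comes from the spread of the gaps' moves and says nothing of the error of either level. This pair's gap moves by 0.5 kcal/mol, within the allowance of 0.8 kcal/mol; the order of the two is called at B3LYP-D3(BJ)/def2-SVP and too close to call at ωB97M-V/def2-TZVP.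

How often such an estimate holds was counted on some computed cases of the class; for further cases it may hold less often.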